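In `[H]/[N:5]=[CH:8]\C.O[C:2](O)=[O:4]>>C[CH:8]1[O:4][C:2](O)(O)[NH:5]1`, N5-C2 and C8-O4 are the bonds to be made, while C2-O4 and C8-N5 each drop to a single bond: can you walk me through this step and tell me what its barrier comes to?

The steps classed with this one are steps that start from two molecules, taken from a public data set and computed anew; they share one pattern of bonds with it: a carbon-nitrogen bond forms, a carbon-oxygen bond forms, a carbon-nitrogen double bond becomes a single bond and a carbon-oxygen double bond becomes a single bond. Membership goes by the changing bonds and by which of them share an atom, not by what else the molecules bear; the largest member has 9 non-hydrogen atoms.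

Start with the two molecules. The imine, `[H]/[N:5]=[CH:8]\C`, is ethanimine, a chain of two carbons that ends in a carbon-nitrogen double bond. Its C8 carries a methyl group and one hydrogen, and its N5 carries one hydrogen. The other molecule, `[O:4]=[C:2](O)O`, is carbonic acid: C2 stands at the centre, doubly bonded to O4 and singly bonded to two hydroxyl groups. The nitrogen of the imine pairs with the carbon of the acid, and the oxygen of the acid pairs with the carbon of the imine.

What is new in the product, `C[CH:8]1[NH:5][C:2](O)(O)[O:4]1`, is a ring of four atoms, C8, O4, C2 and N5, in which carbon alternates with a nitrogen and an oxygen. C2 now bears O4, N5 and its two hydroxyl groups, four single bonds in all. C8 bears O4, N5, the methyl group and a hydrogen. N5 keeps its hydrogen and stands between two carbons, and O4 stands between C2 and C8.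

Electronic energies in the gas phase, barriers from the separated molecules; both levels on geometries from B3LYP-D3(BJ)/def2-SVP. This step's barrier reads 48.7 kcal/mol at B3LYP/def2-SVP and 44.7 kcal/mol at B3LYP-D3(BJ)/def2-SVP, a move by -4.0 kcal/mol. That move has a median of -4.7 kcal/mol in its class (88 steps computed alike) and runs from -5.9 kcal/mol to -3.9 kcal/mol in eight of ten: this step lies inside that span. What carries over to a next step computed alike is the barrier at B3LYP/def2-SVP plus the class's median, with an allowance of 1.2 kcal/mol, as an estimate of the barrier at B3LYP-D3(BJ)/def2-SVP: eight of ten or more of the counted steps lay inside. With nothing added this step's barriers at B3LYP/def2-SVP and at B3LYP-D3(BJ)/def2-SVP lie 4.0 kcal/mol apart; once the median is added the distance is 0.7 kcal/mol (the sum: 44.0 kcal/mol): within the allowance. This step is itself among the 88 steps counted.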